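I look at `C=[C:9](O)[C@@H:6](C)[CH:8]=[C:4]=O` and at `C=[C:9](O)[C:4](=O)/[CH:8]=[CH:6]/C`, and I begin where the forecaster began. The forecaster pictured a shift of one carbon from one end of a three-carbon unit to the other. The forecaster reasoned that the ketene carbon would be a willing partner for the incoming carbon. It thought an orbital lying in the ketene's own plane could take up the migrating carbon without the usual geometric penalty of such a shift. The forecaster assumed that the hydroxyl group would let the migrating carbon carry some positive charge. It reasoned that the rest of the skeleton would spread the matching negative charge, so that both partial bonds should be long at the saddle point. The forecaster thought the product would lie below the reactant, and it expected this to pull the saddle point somewhat toward the reactant. With both partial bonds long, the forecaster judged the geometry central. On the barrier, the forecaster argued that cutting a carbon-carbon single bond should cost something even with the ketene's help.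

Now I read the structures myself. In the reactant C9 is bonded to C6, the carbon with the methyl group. In the product C9 is bonded to C4, the carbonyl carbon. C9-C6 breaks. C4-C9 forms. C4-C8 drops to a single bond. C8-C6 rises to a double bond. The reacting atoms C9, C6, C8 and C4 make a ring of four at the saddle point.

I take the geometry next. The calculation gives 1.88 Å for C9-C6 and 1.77 Å for C4-C9 at the transition state.

How far has each bond changed in that one picture? I need a convention: charges are IAO charges and bond orders are Wiberg bond orders in the IAO basis, at B3LYP-D3(BJ)/def2-SVP on the data set's geometries. The calculation gives a bond order of 0.54 for C9-C6 at the transition state and a bond order of 0.59 for C4-C9. On the shares of change: C9-C6 has made 45% of its change in bond order, and C4-C9 has made 62% of its change in bond order. I compare the two: at the transition state, C4-C9 is further along than C9-C6. On the average: the two forming and breaking bonds have made 53% of their change in bond order on average at the transition state. The two bonds inside the three-carbon unit come next, and the calculation gives a bond order of 1.40 for C4-C8 and a bond order of 1.23 for C8-C6. On the charges the calculation gives 0.16 e on C9, 0.34 e on C4 and -0.02 e on C6.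

Now the energies. A word on the convention: what follows is electronic energy at B3LYP-D3/TZVP in the gas phase wherever nothing else is named, with each barrier counted from the reactant as the data set optimised it on its own. The energies are the RGD1 data set's own, at B3LYP-D3/TZVP; the set assigned the saddle point to this reaction with a trained classifier and reports no path followed from it at a DFT level; bond orders and charges are ours, at B3LYP-D3(BJ)/def2-SVP on the data set's geometries. The data set lists this step in the opposite direction: the side told here as the reactant is the one that it lists as the product, and the barrier told here is counted from the data set's own energies of the saddle point and of that side.

How high is the climb? The calculation gives a barrier of 64.6 kcal/mol in electronic energy at B3LYP-D3/TZVP in the gas phase (above the reactant as the data set optimised it on its own). Between the two sides the calculation gives a reaction energy of -7.0 kcal/mol in electronic energy at B3LYP-D3/TZVP in the gas phase (between the molecules of the two sides, each as the data set optimised it on its own). For the way back the calculation gives a 71.6 kcal/mol reverse barrier in electronic energy at B3LYP-D3/TZVP in the gas phase (above the product as the data set optimised it on its own).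

I go through the verdicts one at a time. On the breaking bond: the blind forecast of 2.05 Å for C9-C6 at the transition state is 0.17 Å longer than the calculated value. On the forming bond: the forecast of 2.25 Å for C4-C9 is 0.48 Å longer than the calculated value. On the position of the saddle point: the blind forecast that the transition state would be central holds: this is a central transition state. On the barrier: the blind forecast of 30.0 kcal/mol for the barrier in electronic energy at B3LYP-D3/TZVP in the gas phase (above the reactant as the data set optimised it on its own) lies 34.6 kcal/mol under the calculated value.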